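The forecaster reasoned from `N[N:8]([N:2]=[O:4])[CH3:5]>>N/[N:8]=[N:2]/[O:4][CH3:5]` that a methyl group would have to shift across three atoms, from nitrogen to oxygen. Let us read the drawing on our board before we follow that thought. In the starting structure N8 carries the amino group, the methyl carbon C5 and N2, and N2 is doubly bonded to O4. In the structure on the right C5 is bonded to O4, N8 and N2 are joined by a double bond, and the amino group is still on N8. So C5-N8 breaks and C5-O4 forms in the same step. N8-N2 rises to a double bond, and N2-O4 drops to a single bond. The atoms C5, N8, N2 and O4 make up a ring of four atoms at the transition state.

Now we follow the forecaster's reasoning along the board. The forecaster pictured C5 above the midpoint between N8 and O4, with a near-planar methyl group bridging those two atoms. That four-centred arrangement would put the carbon in a hypervalent-like state, with both partial bonds long and weak. The forecaster argued that the orbital phases of a suprafacial shift over three atoms would be unfavourable. The forecaster concluded that a bridged methyl would carry an intrinsic penalty. The forecaster reasoned that the amino group should push electron density toward the oxygen end and loosen the carbon-nitrogen bond. The other end of the step should be a reasonably stable conjugated species. These factors might trim the barrier, but the forecaster judged that they could not remove the penalty.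

Next we take the geometry of the forecaster's saddle point. The forecaster expected C5-N8 and C5-O4 to be stretched to nearly the same length. The forecaster thought that nitrogen was the larger atom. The forecaster reasoned that the breaking bond was further along than the forming one. So C5-N8 should be slightly the longer of the two. The forecaster inferred a central transition state from the near symmetry of the partial bonds and a small reaction energy.

Now we turn to the calculation, beginning with the motion across the saddle. It finds a single imaginary frequency of 517i cm-1. C5-O4 makes up 61% of the stretching of the two forming and breaking bonds in the imaginary mode, and C5-N8 makes up 39% of the stretching of the two forming and breaking bonds in the imaginary mode.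

How high is the climb? Energies are given in electronic energy at ωB97M-V/def2-TZVP//B3LYP-D3(BJ)/def2-SVP in the gas phase, unless something else is named, and a barrier is counted from the minimum at the reactant end of the path. On the geometries optimised at B3LYP-D3(BJ)/def2-SVP, the saddle point's and those of the minima on both sides, the barrier in electronic energy above the minimum at the reactant end of the path in the gas phase comes to 54.9 kcal/mol at B3LYP-D3(BJ)/def2-SVP, 62.1 kcal/mol at M06-2X/def2-TZVP and 59.0 kcal/mol at ωB97M-V/def2-TZVP. The blind forecast of 50.0 kcal/mol for the barrier in electronic energy above the minimum at the reactant end of the path at ωB97M-V/def2-TZVP//B3LYP-D3(BJ)/def2-SVP in the gas phase came out 9.0 kcal/mol too low. We also write down a reaction energy of 0.3 kcal/mol in electronic energy between the minima at the two ends of the path at ωB97M-V/def2-TZVP//B3LYP-D3(BJ)/def2-SVP in the gas phase.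

Now to the bond that breaks. We read a C5-N8 distance of 1.45 Å at the reactant end of the path and a C5-N8 distance of 2.16 Å at the transition state. The forecast of 2.05 Å for C5-N8 came out 0.11 Å too short, which counts as a hit. On the oxygen side the calculation has a C5-O4 distance of 2.11 Å and a C5-O4 distance of 1.42 Å at the product end of the path. The blind forecast of 2.00 Å for C5-O4 at the transition state came out 0.11 Å too short, which counts as a hit.

How far have the bonds come? The bond orders are of Wiberg's kind, in the IAO basis and the charges are IAO charges, at B3LYP-D3(BJ)/def2-SVP. For the two bonds to the methyl carbon we note a C5-O4 bond order of 0.42 at the transition state and a C5-N8 bond order of 0.39. The chain of heavy atoms has an N8-N2 bond order of 1.59 and an N2-O4 bond order of 1.37. Turning to the atoms, we find a charge of -0.30 e on C5 at the reactant end of the path and a charge of -0.30 e on C5 at the transition state. The computed values for the nitrogen are a charge of 0.05 e on N8 at the reactant end of the path and a charge of -0.06 e on N8 at the transition state. The oxygen has a charge of -0.37 e on O4 at the reactant end of the path and a charge of -0.33 e on O4 at the transition state. C5-O4 has made 43% of its change in bond order, while C5-N8 has made 61% of its change in bond order. C5-N8 is further along than C5-O4 at the transition state. The two forming and breaking bonds have made 52% of their change in bond order on average at the transition state. Along the path the bonds change in one stage. The blind forecast that the transition state would be central holds: the transition state is central.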